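`C[C:6]#[N+:8][S-:7].C[C:3](C)=[CH:1]c1ccoc1>>C[C:6]1=[N:8][S:7][C:3](C)(C)[C@H:1]1c1ccoc1`

`C[C:6]#[N+:8][S-:7].C[C:3](C)=[CH:1]CC#N>>C[C:6]1=[N:8][S:7][C:3](C)(C)[C@@H:1]1CC#N`

Each of the two reactions drawn here, read from left to right, is a 1,3-dipolar cycloaddition of a nitrile sulfide to an alkene.

The single change between the two structures is the group on C1: the 3-furyl member has a furan ring bonded there through one of its ring carbons, and the cyanomethyl member has a methylene carbon carrying a cyano group. The rest of the drawing is shared. The nitrile sulfide is a chain of three atoms, C6, N8 and S7, with a methyl group on C6, a formal positive charge on N8 and a formal negative charge on S7. The alkene has its double bond between C1 and C3; C3 carries two methyl groups, and C1 carries one hydrogen beside the changed group. In both members, C6-C1 forms and S7-C3 forms. C1-C3 drops to a single bond, and C6-N8 is drawn as a triple bond on the left and a double bond on the right. No bond breaks outright. The changed group stands directly on C1, a reacting atom. Each product is a five-membered ring of three carbons, one nitrogen and one sulfur. In that ring, N8 links C6 to S7, and C1 links C6 to C3.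

Both levels are asked on one set of geometries, optimised at B3LYP-D3(BJ)/def2-SVP; either member's barrier starts from the separated molecules; which barrier is the lower is said only for gaps over 1.0 kcal/mol; electronic energy and the gas phase hold for every barrier here.

The 3-furyl member comes to a barrier of 17.7 kcal/mol at B3LYP/def2-SVP, the cyanomethyl member to one of 16.4 kcal/mol, a gap of 1.3 kcal/mol with the cyanomethyl member as the lower.

At B3LYP-D3(BJ)/def2-SVP the calculation gives 6.6 kcal/mol for the 3-furyl member and 5.7 kcal/mol for the cyanomethyl member; the gap, 0.9 kcal/mol, is too close to call.

Set against B3LYP/def2-SVP, B3LYP-D3(BJ)/def2-SVP moves the 3-furyl member's barrier by -11.1 kcal/mol and the cyanomethyl member's by -10.7 kcal/mol; the cyanomethyl member's barrier less the 3-furyl member's makes a gap of -1.3 kcal/mol before the change and of -0.9 kcal/mol after, a move of 0.4 kcal/mol.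

Across 522 counted pairs of 364 reactions in this class, the sizes of the moves have these medians: 9.3 kcal/mol for a barrier, 0.6 kcal/mol for a gap; for eight of ten gaps the move is 1.8 kcal/mol or less; 317 of the pairs have a gap that is called at B3LYP/def2-SVP: at B3LYP-D3(BJ)/def2-SVP the order is kept in 227 of these, turned round in 8 and too close to call in 82; this pair is one of those counted.

For a further pair of this class, the gap at B3LYP-D3(BJ)/def2-SVP is estimated as the gap at B3LYP/def2-SVP, plus or minus 1.8 kcal/mol in eight cases of ten; a single barrier is another matter: its median move, 9.3 kcal/mol, is at least twice the gap's, 0.6 kcal/mol; the 1.8 kcal/mol comes from the spread of the gaps' moves and holds nothing of the error of either level.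

This pair's gap moves by 0.4 kcal/mol, within the 1.8 kcal/mol that eight of ten keep; and the order that is called at B3LYP/def2-SVP cannot be called at B3LYP-D3(BJ)/def2-SVP.

How often such an estimate holds was counted on some computed cases of the class; for further cases it may hold less often.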